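The isopropyl member: `CC(C)[C:4](C)=[C:3]=O.C[CH:8]=[O:7]>>CC(C)[C@@:4]1(C)[C:3](=O)[O:7][C@@H:8]1C`. The methoxy member: `CO[C:4](C)=[C:3]=O.C[CH:8]=[O:7]>>CO[C@@:4]1(C)[C:3](=O)[O:7][C@@H:8]1C`. One class holds both reactions shown: taken from left to right as drawn, either one is a [2+2] cycloaddition of a ketene with a carbonyl compound to a beta-lactone.

Both reactions share their aldehyde: acetaldehyde, with C8 double-bonded to O7, stands on the left-hand side of each. Beside it stands a ketene in which C3 carries one double bond to its oxygen and another to C4, and C4 carries a methyl group. On the right-hand side of each reaction there is one molecule, a beta-lactone with a four-membered ring. The ring runs through C3, C4, C8 and O7, in that order, and O7 closes back onto C3. Two bonds are new on the right: C4-C8 and C3-O7. C4-C3 drops to a single bond, and C8-O7 drops to a single bond; both remain as bonds of the ring.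

The one group that is changed is the other substituent on C4. The isopropyl member has an isopropyl group there, joined through its central carbon; the methoxy member has a methoxy group, joined through its oxygen. On the left-hand side this group stands directly on C4, a carbon whose bonds change. On the right-hand side it stands directly on C4 again, now a ring carbon bonded to both C3 and C8.

Either member's reaction energy is a difference between the separate, relaxed molecules of the two sides: right-hand side less left-hand side; two reaction energies within 1.0 kcal/mol of each other are too close to call; otherwise the more negative one is named as the lower; in the solvent model no structure is relaxed again: reactants and products stand as optimised in the gas phase; the reaction energies compared are electronic ones, from the single level B3LYP-D3(BJ)/def2-SVP. The isopropyl member has a reaction energy of -34.8 kcal/mol in the gas phase, the methoxy member one of -41.8 kcal/mol; the difference comes to 7.0 kcal/mol, and the lower value belongs to the methoxy member. The reaction energies in a conductor-like polarizable continuum model of acetonitrile are -35.1 kcal/mol (the isopropyl member) and -41.2 kcal/mol (the methoxy member); the methoxy member's reaction energy is the lower of the two, by 6.1 kcal/mol. Run the methoxy member's reaction forwards and the isopropyl member's backwards, on paper: the energy of that exchange is the methoxy member's reaction energy less the isopropyl member's. From the gas phase to the conductor-like model of acetonitrile, -0.3 kcal/mol is the shift of the isopropyl member's reaction energy and +0.6 kcal/mol that of the methoxy member's; the difference was -7.0 kcal/mol and becomes -6.1 kcal/mol: a change of 0.9 kcal/mol. Within the class (461 counted pairs from 357 reactions), the median shift of a reaction energy is 0.5 kcal/mol in size, the median change of a difference 0.3 kcal/mol; eight in ten differences change by 0.8 kcal/mol or less; a lower member is named in the gas phase in 393 pairs; in the conductor-like model of acetonitrile that member stays lower in 383, gives way in none, and the call is too close in 10; this pair is part of that count. If a further pair from the class is to be judged, carry the difference in the gas phase over unchanged; eight times out of ten the difference in the conductor-like model of acetonitrile lies within 0.8 kcal/mol of that; the lower member stays the lower in 383 of 393 pairs that can be ranked; one reaction energy alone shifts by 0.5 kcal/mol in the median, more than the 0.3 kcal/mol of a difference but short of double; what is measured is the change of medium, not the error of the continuum model. In this pair the difference changes by 0.9 kcal/mol, outside the rule's 0.8 kcal/mol; and the methoxy member keeps the lower reaction energy from the gas phase to the conductor-like model of acetonitrile.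

How often such an estimate holds was counted on some computed cases of the class; for further cases it may hold less often.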